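The forecaster's first thought went to the small molecule on the product side, which it judged very stable. The step, as drawn, is `CO[C@@H]1[C@@H](C=O)[C@H:7]2[N:4]=[N:3][C@:9]1(C)[N:1]=[N:2]2>>CO[C@@H]1[C@@H](C=O)[CH:7]=[N:4][N:3]=[C:9]1C.[N:2]#[N:1]`. The step drawn here, read from left to right, is a retro-Diels-Alder loss of dinitrogen from the bicyclic adduct of an azine and an alkene.

What do the structures themselves show? In the bicyclic reactant `CO[C@@H]1[C@@H](C=O)[C@H:7]2[N:4]=[N:3][C@:9]1(C)[N:1]=[N:2]2`, C7 and C9 are linked by two nitrogen bridges, one of N1 and N2, the other of N3 and N4. A third bridge of two carbons links them as well: the carbon next to C9 bears the methoxy group, and the carbon next to C7 bears the formyl group. C9 also carries a methyl group, and C7 a hydrogen. C9-N1 and N2-C7 break, so N1 and N2 leave as dinitrogen and the six-membered ring `CO[C@H]1[C:9](C)=[N:3][N:4]=[CH:7][C@@H]1C=O` remains. In that ring, C9-N3 and C7-N4 rise to a double bond, and N4-N3 drops to a single bond; in the leaving nitrogen pair, N1-N2 rises to a triple bond.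

Where should the transition state lie? The forecaster reasoned that the large driving force should place it early.

How should the two breaking bonds compare? The forecaster expected C9-N1 to be the longer at the transition state, with a methyl group on C9 to favour the new double bond there. N2-C7 should lag slightly, with only a hydrogen on C7.

How high should the barrier be? The forecaster reasoned that the stability of dinitrogen and of the remaining ring should make the loss easy.

The calculation now takes these questions in turn, beginning with the geometry. The saddle point carries a single imaginary frequency of 517i cm-1, and the path runs in one stage.

Take the bond from the methyl-bearing carbon to the bridge. Along the path it runs from C9-N1 at 1.49 Å at the reactant end of the path to C9-N1 at 1.81 Å at the transition state. The forecast of 2.15 Å for C9-N1 came out 0.34 Å too long.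

On the hydrogen-bearing side, the path carries the bond from N2-C7 at 1.48 Å at the reactant end of the path to N2-C7 at 1.80 Å at the transition state. The forecast of 2.05 Å for N2-C7 came out 0.25 Å too long. Set side by side, C9-N1 at the transition state, 1.81 Å, and N2-C7, 1.80 Å, are about the same. C9-N1 makes up 48% of the stretching of the two breaking bonds in the imaginary mode, and N2-C7 makes up 52% of the stretching of the two breaking bonds in the imaginary mode.

How much energy does the step involve? The level is ωB97X-D/def2-SVP//B3LYP-D3(BJ)/def2-SVP in the gas phase, the energies are given in electronic energy and a barrier is counted from the minimum at the reactant end of the path, unless something else is named. The whole step comes to a -33.6 kcal/mol reaction energy at ωB97X-D/def2-SVP//B3LYP-D3(BJ)/def2-SVP in the gas phase, in electronic energy, between the minima at the two ends of the path. The climb to the saddle point comes out as a barrier of 12.8 kcal/mol at ωB97X-D/def2-SVP//B3LYP-D3(BJ)/def2-SVP in the gas phase, in electronic energy, above the minimum at the reactant end of the path. The blind forecast of 13.0 kcal/mol for the barrier in electronic energy above the minimum at the reactant end of the path at ωB97X-D/def2-SVP//B3LYP-D3(BJ)/def2-SVP in the gas phase came out 0.2 kcal/mol too high, which counts as a hit.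

Last comes the shape of the saddle point: how far have the bonds come there? By bond order is meant the Wiberg bond order in the IAO basis, by charge the IAO charge, at B3LYP-D3(BJ)/def2-SVP. The two breaking bonds stand at a bond order of 0.56 for C9-N1 at the transition state and a bond order of 0.58 for N2-C7. Within the remaining ring the saddle point has a bond order of 1.24 for C9-N3, a bond order of 1.27 for C7-N4 and a bond order of 1.56 for N4-N3. The leaving nitrogen pair has a bond order of 2.34 for N1-N2. Along the path C9-N1 and N2-C7 change together, with a synchronicity of 0.98 at the transition state. C9-N1 has made 42% of its change in bond order at the transition state, and N2-C7 has made 40% of its change in bond order. C9-N1 and N2-C7 are about equally far along at the transition state. On average the two breaking bonds stand at 41% of their change in bond order at the transition state. The blind forecast that the transition state would be early does not hold: the transition state is central.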